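Bonds change at nickel in the step `[Ni:3](<-[C:1]1N(C)C(=C(C)N1C)C)([Br:2])[CH2:6][CH2:4]c1cnc(-n2nc(cc2C(C)(C)C)C(=O)NC(C)(C)CO)cc1>>[NiH:3]<-1([Br:2])(<-[CH:4](=[CH2:6]1)c1cnc(cc1)-n1c(C(C)(C)C)cc(C(NC(C)(C)CO)=O)n1)<-[C:1]1N(C(C)=C(N1C)C)C`. In the drawing Ni3-H4 forms while C4-H4 breaks; C4 joins Ni3 as part of the bound alkene. In kind, the step is a beta-hydride elimination at nickel. The ligands of Ni3 at the start include a tetramethyl imidazolylidene carbene and bromide. The neural network potential OrbMol v2 produced both geometries and energies. The alkyl on Ni3 is bonded through the methylene carbon C6, and its neighbour C4 carries a pyridine ring. That ring bears a pyrazole through a ring nitrogen, and the pyrazole carries a tert-butyl group and an amide. The amide nitrogen holds a branched chain that ends in a hydroxyl group. At the start H4 and C4 are held by Ni3 in an agostic contact that is not drawn. At the start C6 stands across Ni3 from C1, at the end the former H4 from Br2; rearranged forms were not computed.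

The forecaster was given the structures, the type of step, the method and a remark on the start, but no number. The forecaster read the start as a neutral nickel alkyl whose stretched C4-H4 bond already filled the open site, leaving only a short transfer of H4 and some flattening at C4 and C6. The carbene, a strong donor taken to lie opposite C6, was thought to weaken Ni3-C6 and ease the conversion to a side-on alkene. Bromide, a weak partner probably lying opposite H4, seemed to leave a favourable place for the forming hydride, and its lone pairs were thought to keep the metal rich enough to donate into the breaking bond. The pyridine ring on C4 was judged to weaken C4-H4 and to stabilise the developing alkene, while its electron withdrawal made hydride loss harder, and these influences were taken to offset each other in part. The distant pyrazole and amide were set aside as minor, and the compact carbene was thought to leave ample room around C4. The well-stabilised agostic start argued against a negligible barrier, yet the forecaster still settled on a small one, and it placed Ni3-H4 at the saddle just beyond its final value, near a true hydride bond.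

The forming bond comes first in the calculated path. Ni3-H4 is 1.62 Å at the outset, 1.45 Å at the top and 1.44 Å at the finish. The forecast of 1.47 Å for Ni3-H4 in the transition state came out 0.02 Å too long. C4-H4 is 1.22 Å at the outset, and no length is given for C4-H4 in the transition structure, where the method is less certain. At the outset Ni3-C4 is 2.11 Å. Ni3-C6 moves from 1.88 Å at the outset to 1.99 Å at the top. C6-C4 moves from 1.48 Å at the outset to 1.40 Å at the top and to 1.36 Å at the finish. At the outset Ni3-Br2 is 2.30 Å, at the top 2.36 Å, at the finish 2.40 Å. Ni3-C1 stands at 1.91 Å at the top, against 1.95 Å at the outset and 1.87 Å at the finish.

OrbMol v2 approximates ωB97M-V/def2-TZVPD, and a small network taught at this level on similar steps corrected the electronic energies. All three points were computed with paired spins, as a singlet. Numbers mean gas-phase electronic energy, measured from the starting form. The step requires a climb of 2.3 kcal/mol to the saddle point. The path was followed from one starting conformer. The end minus the start is -0.7 kcal/mol, too little to call one the lower. For the barrier the guess came to 6.0 kcal/mol, 3.7 kcal/mol too high. One barrier of the step, forward or back, lies near the method's error. Zero-point energy is missing from the electronic energies, while a hydrogen moves in this step. Only this one step of the cycle was computed.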